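`C[C:5]([CH3:9])=[CH:1][CH-:8][N+:3]#[C:10]c1cccc(C(F)(F)F)c1>>C[C:5](=[CH2:9])/[CH:1]=[CH:8]\[N:3]=[CH:10]\c1cccc(C(F)(F)F)c1`

`C[C:5]([CH3:9])=[CH:1][CH-:8][N+:3]#[C:10]C#N>>C[C:5](=[CH2:9])/[CH:1]=[CH:8]\[N:3]=[CH:10]\C#N`

The pair shown is made of two reactions of a single class: each time, from left to right as drawn, a [1,6] shift of hydrogen from a methyl group, cis to the dipole on the far carbon of the vinyl group, to the nitrile carbon of a C-vinyl nitrile ylide, giving a 2-azatriene.

The 3-(trifluoromethyl)phenyl member and the cyano member share one chain of six atoms: C9, C5, C1, C8, N3 and C10. On the left-hand side of each stands a nitrile ylide. There C5 carries two methyl groups, one of them C9 with H9 on it, and is double-bonded to C1; C8, joined to C1, bears the formal negative charge; N3 bears the formal positive charge and is triply bonded to C10. On the right-hand side of each stands a neutral azatriene, with no formal charge on any atom. The H9-C10 bond forms and the H9-C9 bond breaks. C9-C5 rises to a double bond. C5-C1 drops to a single bond. C1-C8 rises to a double bond. The carbon-nitrogen triple bond of the left-hand side is a double bond on the right-hand side. The one group that is changed stands on C10 on both sides, directly on an atom whose bonds change. In the 3-(trifluoromethyl)phenyl member, a ring carbon is attached to C10, and the trifluoromethyl group sits on the ring carbon two bonds from that attachment point. In the cyano member, the carbon of the cyano group is attached to C10.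

The level B3LYP-D3(BJ)/def2-SVP and electronic energy are common to the four reaction energies; a reaction energy is, for both members, the difference between the reactant and the product, each at its lowest located minimum, left-hand side subtracted from right-hand side; two reaction energies within 1.0 kcal/mol of each other are too close to call; otherwise the more negative one is named as the lower; the four numbers rest on the structures optimised in the gas phase. The 3-(trifluoromethyl)phenyl member's reaction energy in the gas phase amounts to -25.0 kcal/mol, the cyano member's to -21.4 kcal/mol: a difference of 3.6 kcal/mol, and the 3-(trifluoromethyl)phenyl member lies lower. In a conductor-like polarizable continuum model of acetonitrile, -24.4 kcal/mol is computed as the reaction energy of the 3-(trifluoromethyl)phenyl member, -21.1 kcal/mol as that of the cyano member; the difference comes to 3.3 kcal/mol, and the lower value belongs to the 3-(trifluoromethyl)phenyl member. The difference, the cyano member's reaction energy less the 3-(trifluoromethyl)phenyl member's, is itself a reaction energy: that of a formal exchange, the cyano member's reaction run forwards and the 3-(trifluoromethyl)phenyl member's run backwards. As the medium changes, the 3-(trifluoromethyl)phenyl member's reaction energy shifts by +0.6 kcal/mol, the cyano member's by +0.3 kcal/mol; the difference reads +3.6 kcal/mol in the gas phase and +3.3 kcal/mol in the conductor-like model of acetonitrile and so changes by 0.3 kcal/mol. Within the class (123 counted pairs from 113 reactions), 0.3 kcal/mol is the median size of a difference's change, 0.3 kcal/mol that of a reaction energy's shift; in eight pairs out of ten the change is 0.7 kcal/mol or less; a lower member is named in the gas phase in 88 pairs; in the conductor-like model of acetonitrile that member stays lower in 78, gives way in none, and the call is too close in 10; the pairs counted for the class include this pair. On a further pair from this class, the difference in the gas phase is kept as the estimate in the conductor-like model of acetonitrile, with 0.7 kcal/mol either way covering eight cases out of ten; of the 88 ranked pairs the ranking survives in 78; in this class one reaction energy alone shifts no more than a difference changes: 0.3 kcal/mol against 0.3 kcal/mol in the median; the accuracy of the continuum model is not what these counts test. Held against that rule, this pair's difference changes by 0.3 kcal/mol, within the rule's 0.7 kcal/mol; and the 3-(trifluoromethyl)phenyl member keeps the lower reaction energy from the gas phase to the conductor-like model of acetonitrile.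

How often such an estimate holds was counted on some computed cases of the class; for further cases it may hold less often.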